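Question: for the step drawn below, how far does the barrier differ from level to level on one set of optimised structures?

The reaction as drawn is `[CH2:2]=[NH+:4][CH2-:1].CC(C)(C)O[C:9](C)=[CH2:5]>>CC(C)(C)O[C@@:9]1(C)[CH2:1][NH:4][CH2:2][CH2:5]1`. In the dipole `[CH2:2]=[NH+:4][CH2-:1]`, N4 bears a positive charge and one hydrogen, and it stands between C1, a methylene end with a negative charge, and C2, a methylene end joined to N4 by a double bond. The alkene `CC(C)(C)O[C:9](C)=[CH2:5]` carries a methyl group and a tert-butoxy oxygen on C9, and its other end, C5, is a plain methylene. Two bonds form, C2-C5 and C1-C9. C2-N4 drops to a single bond, and C5-C9 drops to a single bond. The product `CC(C)(C)O[C@:9]1(C)[CH2:5][CH2:2][NH:4][CH2:1]1` is a five-membered ring of C1, N4, C2, C5 and C9, with the methyl group and the tert-butoxy oxygen on C9. As drawn, from left to right, this step is a 1,3-dipolar cycloaddition of an azomethine ylide to an alkene.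

The saddle point and the minima on both sides were optimised at B3LYP-D3(BJ)/def2-SVP, and every other level is a single point on those structures. At the saddle point the reacting atoms form a ring of five atoms, and the shape is endo. Endo and exo go by the alkene's methyl group here, and not by its ether group. What does the dispersion term do to the barrier? How far does the barrier shift with the basis set, and how far with another functional? What follows is electronic energy at B3LYP-D3(BJ)/def2-SVP in the gas phase, with each barrier counted from the separated molecules, wherever nothing else is named.

Take the dispersion term: at B3LYP-D3(BJ)/def2-SVP, in electronic energy, the D3(BJ) dispersion term lowers the barrier, counted from the separated molecules, by 7.8 kcal/mol. Now one basis set after another: from B3LYP-D3(BJ)/def2-SVP to B3LYP-D3(BJ)/6-31G(d)//B3LYP-D3(BJ)/def2-SVP the barrier, counted from the separated molecules, falls by 1.5 kcal/mol; both barriers are in electronic energy in the gas phase. From B3LYP-D3(BJ)/def2-SVP to B3LYP-D3(BJ)/def2-TZVP//B3LYP-D3(BJ)/def2-SVP the barrier, counted from the separated molecules, rises by 3.2 kcal/mol; both barriers are in electronic energy in the gas phase. Then the two levels with another functional: from B3LYP-D3(BJ)/def2-SVP to PBE0-D3(BJ)/def2-TZVP//B3LYP-D3(BJ)/def2-SVP the barrier, counted from the separated molecules, rises by 1.7 kcal/mol; both barriers are in electronic energy in the gas phase. From B3LYP-D3(BJ)/def2-SVP to ωB97X-D/def2-TZVP//B3LYP-D3(BJ)/def2-SVP the barrier, counted from the separated molecules, rises by 4.4 kcal/mol; both barriers are in electronic energy in the gas phase.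

How high is the barrier itself at each level? Keeping the structures of the saddle point and of the minima on both sides as B3LYP-D3(BJ)/def2-SVP gave them, the barrier in electronic energy above the separated molecules in the gas phase is 3.5 kcal/mol at B3LYP-D3(BJ)/def2-SVP, 11.3 kcal/mol at B3LYP/def2-SVP, 2.0 kcal/mol at B3LYP-D3(BJ)/6-31G(d), 6.7 kcal/mol at B3LYP-D3(BJ)/def2-TZVP, 5.2 kcal/mol at PBE0-D3(BJ)/def2-TZVP and 7.9 kcal/mol at ωB97X-D/def2-TZVP.

What remains is the energy between the two sides of the step, taken in the same order of levels. The calculation starts from a -59.2 kcal/mol reaction energy between the separate, relaxed molecules of the two sides, in electronic energy at B3LYP-D3(BJ)/def2-SVP in the gas phase. Next stands a -51.5 kcal/mol reaction energy between the separate, relaxed molecules of the two sides, in electronic energy at B3LYP/def2-SVP//B3LYP-D3(BJ)/def2-SVP in the gas phase. The two single points with another basis set and the same dispersion term give a -64.5 kcal/mol reaction energy between the separate, relaxed molecules of the two sides, in electronic energy at B3LYP-D3(BJ)/6-31G(d)//B3LYP-D3(BJ)/def2-SVP in the gas phase and a -53.3 kcal/mol reaction energy between the separate, relaxed molecules of the two sides, in electronic energy at B3LYP-D3(BJ)/def2-TZVP//B3LYP-D3(BJ)/def2-SVP in the gas phase. The two levels with another functional give a -64.4 kcal/mol reaction energy between the separate, relaxed molecules of the two sides, in electronic energy at PBE0-D3(BJ)/def2-TZVP//B3LYP-D3(BJ)/def2-SVP in the gas phase and a -64.2 kcal/mol reaction energy between the separate, relaxed molecules of the two sides, in electronic energy at ωB97X-D/def2-TZVP//B3LYP-D3(BJ)/def2-SVP in the gas phase.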